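`FC(F)(F)[C:7]#[N+:6][O-:1].C[C:2](C)=[CH:4]C=O>>C[C:2]1(C)[C:7](C(F)(F)F)=[N:6][O:1][C@H:4]1C=O`

`FC(F)(F)[C:7]#[N+:6][O-:1].C[C:2](C)=[CH:4]Cl>>C[C:2]1(C)[C:7](C(F)(F)F)=[N:6][O:1][C@@H:4]1Cl`

As drawn, from left to right, either reaction is a 1,3-dipolar cycloaddition of a nitrile oxide to an alkene.

The single change between the two structures is the group on C4 of the alkene: a formyl group in the formyl member, a chlorine atom in the chloro member. Everything else in the drawings is shared. The nitrile oxide carries a trifluoromethyl group on C7 and has the chain C7, N6, O1, with a positive formal charge on N6 and a negative one on O1. The alkene has its double bond between C2 and C4; C2 carries two methyl groups, and C4 carries one hydrogen beside the group that varies. In both reactions two bonds form: C7-C2 joins the carbon end of the nitrile oxide to the alkene, and O1-C4 joins its oxygen end to the alkene. C2-C4 drops to a single bond, and C7-N6, drawn triple in the nitrile oxide, is a double bond in the product. The varied group thus sits directly on a reacting atom, the carbon that takes up the new bond to O1. Each product is an isoxazoline, a ring of five atoms running O1, N6, C7, C2, C4, with the formyl group or the chlorine atom on C4.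

The kind of energy and the level stay the same throughout: electronic energy, at B3LYP-D3(BJ)/def2-SVP; each structure is the one optimised in the gas phase, with the solvent model added by a single-point calculation; the two barriers have the same kind of zero: the separated molecules; gaps of 1.0 kcal/mol or less are left uncalled.

The formyl member's barrier stands at 8.3 kcal/mol and the chloro member's at 9.8 kcal/mol in the gas phase: the formyl member has the lower barrier, by 1.5 kcal/mol.

In a conductor-like polarizable continuum model of toluene the calculation gives 9.0 kcal/mol for the formyl member and 10.4 kcal/mol for the chloro member: the two lie 1.4 kcal/mol apart, and the formyl member has the lower barrier.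

From the gas phase to the conductor-like model of toluene the formyl member's barrier moves by +0.7 kcal/mol and the chloro member's by +0.6 kcal/mol; the chloro member's barrier less the formyl member's makes a gap of +1.5 kcal/mol before the change and of +1.4 kcal/mol after, a move of 0.1 kcal/mol.

With 781 pairs of 884 reactions of this class counted, the sizes of the moves have these medians: 0.9 kcal/mol for a barrier, 0.2 kcal/mol for a gap; for eight of ten gaps the move is 0.4 kcal/mol or less; where the gap is called in the gas phase, in 445 pairs, the order holds in the conductor-like model of toluene in 420, turns in none and is too close to call in 25; this pair is among those counted.

Should a further pair of this class come up, carry the gap over from the gas phase to the conductor-like model of toluene unchanged and allow 0.4 kcal/mol, which covers eight cases of ten; against a gap's 0.2 kcal/mol, a barrier's own median move is 0.9 kcal/mol: twice as much or more; these numbers leave aside how near the continuum model comes to the truth.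

Worked on this pair: a move of 0.1 kcal/mol, within the allowance of 0.4 kcal/mol; the formyl member has the lower barrier in the gas phase and in the conductor-like model of toluene alike: the order holds.

How often such an estimate holds was counted on some computed cases of the class; for further cases it may hold less often.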